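`CCC[C:2]1(CCC)[N:1]=[N:7][CH2:6][S:9]1`

Notes on this ring, starting from the drawing. The five-membered ring holds C2, N1, N7, C6 and S9. C2 carries two propyl groups and sits between N1 and S9. C6 is a bare methylene between N7 and S9. N1 and N7 are joined by a double bond, the azo unit of the ring, and S9 is bonded to both ring carbons.

The reaction as drawn: `CCC[C:2]1(CCC)[N:1]=[N:7][CH2:6][S:9]1>>CCC[C-:2](CCC)[S+:9]=[CH2:6].[N:1]#[N:7]`

As drawn, from left to right, this step is a loss of dinitrogen from a 2,5-dihydro-1,3,4-thiadiazole to a reactive thiocarbonyl ylide, which goes on to a thiirane in the Barton-Kellogg olefination.

Two bonds break, C6-N7 and N1-C2, and N1 with N7 leaves as dinitrogen. What remains is the chain C2, S9, C6, drawn with a negative charge on C2 and a positive charge on S9, and with C6-S9 going from a single to a double bond.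

How high is the climb, and which way does the energy go overall? The forecaster reasoned that cyclic azo compounds of this kind lose dinitrogen under mild heating. It reasoned from that to its figure for the barrier. For the overall energy, the forecaster reasoned that the nitrogen-nitrogen triple bond would be a large gain over the azo unit. It expected the loss of two carbon-nitrogen sigma bonds to offset that gain only in part. The forecaster pictured the ylide as a somewhat high-energy dipole with its charge spread over carbon, sulfur and carbon. The whole step should then run clearly downhill in electronic energy.

The level is ωB97M-V/def2-TZVP//B3LYP-D3(BJ)/def2-SVP in the gas phase and the energies are given in electronic energy, unless something else is named; a barrier is counted from the reactant at its lowest located minimum.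

For the saddle point the calculation finds a barrier in electronic energy above the reactant at its lowest located minimum at ωB97M-V/def2-TZVP//B3LYP-D3(BJ)/def2-SVP in the gas phase that comes to 33.1 kcal/mol. The blind forecast of 25.0 kcal/mol for the barrier in electronic energy above the reactant at its lowest located minimum at ωB97M-V/def2-TZVP//B3LYP-D3(BJ)/def2-SVP in the gas phase came out 8.1 kcal/mol too low.

That is one figure for one saddle point, and the same saddle point carries others. Start with the vibrational corrections. Zero-point energy is the vibrational energy that a molecule keeps even in its lowest state. Including it, the calculation has a barrier in electronic energy with zero-point energy above the reactant at its lowest located minimum at ωB97M-V/def2-TZVP//B3LYP-D3(BJ)/def2-SVP in the gas phase that comes to 30.5 kcal/mol. Next comes a barrier in enthalpy above the reactant at its lowest located minimum at ωB97M-V/def2-TZVP//B3LYP-D3(BJ)/def2-SVP in the gas phase that comes to 30.8 kcal/mol. The free energy carries a barrier in free energy (harmonic, 1 atm) above the reactant at its lowest located minimum at ωB97M-V/def2-TZVP//B3LYP-D3(BJ)/def2-SVP in the gas phase that comes to 30.7 kcal/mol. Treating the low modes differently brings a barrier in free energy (low modes after Grimme, 1 atm) above the reactant at its lowest located minimum at ωB97M-V/def2-TZVP//B3LYP-D3(BJ)/def2-SVP in the gas phase that comes to 30.4 kcal/mol.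

The standard state is the one switch still open. With the harmonic treatment it gives a barrier in free energy (harmonic, 1 M) above the reactant at its lowest located minimum at ωB97M-V/def2-TZVP//B3LYP-D3(BJ)/def2-SVP in the gas phase that comes to 30.7 kcal/mol. With the low modes after Grimme it gives a barrier in free energy (low modes after Grimme, 1 M) above the reactant at its lowest located minimum at ωB97M-V/def2-TZVP//B3LYP-D3(BJ)/def2-SVP in the gas phase that comes to 30.4 kcal/mol.

Where does the count start? The path has a starting point of its own, and from there the calculation has a barrier in electronic energy above the minimum at the reactant end of the path at ωB97M-V/def2-TZVP//B3LYP-D3(BJ)/def2-SVP in the gas phase that comes to 32.1 kcal/mol.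

Now where the step leads. The path shows a reaction energy of 5.7 kcal/mol in electronic energy between the minima at the two ends of the path at ωB97M-V/def2-TZVP//B3LYP-D3(BJ)/def2-SVP in the gas phase. The same path shows a reaction energy of 9.5 kcal/mol in electronic energy between the minima at the two ends of the path at B3LYP-D3(BJ)/def2-SVP in the gas phase. The separate molecules show a reaction energy of 8.0 kcal/mol in electronic energy between the separate, relaxed molecules of the two sides at ωB97M-V/def2-TZVP//B3LYP-D3(BJ)/def2-SVP in the gas phase. The blind forecast of -14.0 kcal/mol for the reaction energy in electronic energy between the separate, relaxed molecules of the two sides at ωB97M-V/def2-TZVP//B3LYP-D3(BJ)/def2-SVP in the gas phase came out 22.0 kcal/mol too low.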